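One bond has to be made in `COC(=O)[C:3](/[CH:5]=[N:8]/c1ccccc1F)=[N+:2]=[N-:4]>>COC(=O)[c:3]1[cH:5][n:8](-c2ccccc2F)[n:4][n:2]1`: N8-N4, between the imine nitrogen N8 and N4, the end nitrogen of the diazo group. No bond is drawn as breaking. Around the new link the drawing changes as well: C5-C3 rises to a double bond, and N8-C5 and C3-N2 each drop to a single bond. The step drawn here, read from left to right, is a ring closure of an alpha-diazoimine to a 1,2,3-triazole.

What ring does this closure leave behind? The ring of the drawn product has five atoms: C3, C5, N8, N4 and N2. The ester group stays on C3, the fluorinated aryl ring stays on N8, and C5 keeps its hydrogen.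

Where was the path located? The saddle point and the minima on both sides were optimised at B3LYP-D3(BJ)/def2-SVP, and every other level here is a single point on those structures. That leaves open how each of the other levels alters the barrier, and what height the barrier then has at each of them. Barriers are counted from the reactant at its lowest located minimum; unless something else is named they are given in electronic energy, in the gas phase, at B3LYP-D3(BJ)/def2-SVP.

What do the two levels that share a functional and differ in basis set do to this barrier? Going from B3LYP-D3(BJ)/def2-SVP to M06-2X/6-31G(d)//B3LYP-D3(BJ)/def2-SVP, in electronic energy in the gas phase, raises the barrier, counted from the reactant at its lowest located minimum, by 3.3 kcal/mol. Next in that pair, going from B3LYP-D3(BJ)/def2-SVP to M06-2X/6-311+G(d,p)//B3LYP-D3(BJ)/def2-SVP, in electronic energy in the gas phase, raises the barrier, counted from the reactant at its lowest located minimum, by 4.6 kcal/mol.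

And the two levels that share a basis set and differ in functional? Here the answer starts with the hybrid carrying the dispersion term in its name: going from B3LYP-D3(BJ)/def2-SVP to PBE0-D3(BJ)/def2-TZVP//B3LYP-D3(BJ)/def2-SVP, in electronic energy in the gas phase, raises the barrier, counted from the reactant at its lowest located minimum, by 1.1 kcal/mol. The remaining level completes the set of shifts: going from B3LYP-D3(BJ)/def2-SVP to ωB97M-V/def2-TZVP//B3LYP-D3(BJ)/def2-SVP, in electronic energy in the gas phase, raises the barrier, counted from the reactant at its lowest located minimum, by 2.8 kcal/mol.

What heights do these shifts lead to, level by level, in the same order? The baseline for this closure is a barrier of 6.3 kcal/mol in electronic energy above the reactant at its lowest located minimum at B3LYP-D3(BJ)/def2-SVP in the gas phase. The saddle point then stands at a barrier of 9.6 kcal/mol in electronic energy above the reactant at its lowest located minimum at M06-2X/6-31G(d)//B3LYP-D3(BJ)/def2-SVP in the gas phase. Its partner in the pair gives a barrier of 10.9 kcal/mol in electronic energy above the reactant at its lowest located minimum at M06-2X/6-311+G(d,p)//B3LYP-D3(BJ)/def2-SVP in the gas phase. Next comes a barrier of 7.5 kcal/mol in electronic energy above the reactant at its lowest located minimum at PBE0-D3(BJ)/def2-TZVP//B3LYP-D3(BJ)/def2-SVP in the gas phase. The set of barriers closes with a barrier of 9.1 kcal/mol in electronic energy above the reactant at its lowest located minimum at ωB97M-V/def2-TZVP//B3LYP-D3(BJ)/def2-SVP in the gas phase.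

There remain the two ends of the path: what separates the open diazo compound from the triazole at each level? The baseline here is a reaction energy of -13.3 kcal/mol in electronic energy between the separate, relaxed molecules of the two sides at B3LYP-D3(BJ)/def2-SVP in the gas phase. The ring closure then comes out with a reaction energy of -18.6 kcal/mol in electronic energy between the separate, relaxed molecules of the two sides at M06-2X/6-31G(d)//B3LYP-D3(BJ)/def2-SVP in the gas phase. Its partner in the pair gives a reaction energy of -15.5 kcal/mol in electronic energy between the separate, relaxed molecules of the two sides at M06-2X/6-311+G(d,p)//B3LYP-D3(BJ)/def2-SVP in the gas phase. Next comes a reaction energy of -17.9 kcal/mol in electronic energy between the separate, relaxed molecules of the two sides at PBE0-D3(BJ)/def2-TZVP//B3LYP-D3(BJ)/def2-SVP in the gas phase. The series ends with a reaction energy of -18.2 kcal/mol in electronic energy between the separate, relaxed molecules of the two sides at ωB97M-V/def2-TZVP//B3LYP-D3(BJ)/def2-SVP in the gas phase.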